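`C/[N+:4]([O-:3])=[CH:7]/C#N.FC(F)(F)[C:9]#[CH:2]>>C[N:4]1[O:3][CH:2]=[C:9](C(F)(F)F)[C@@H:7]1C#N`

`CC/[CH:7]=[N+:4](/C)[O-:3].FC(F)(F)[C:9]#[CH:2]>>CC[C@@H:7]1[N:4](C)[O:3][CH:2]=[C:9]1C(F)(F)F`

Taken from left to right as drawn, each of the two reactions is a 1,3-dipolar cycloaddition of a nitrone to an alkyne.

A single group changes between the two structures: the cyano member has a cyano group where the ethyl member has an ethyl group. On the left-hand side of each reaction stand two separate molecules. One is the nitrone, in which C7 is double-bonded to N4, N4 carries a positive formal charge and O3 a negative one. The other is the alkyne, with C9 triply bonded to C2; C9 bears the trifluoromethyl group and C2 a hydrogen. On the right-hand side stands one molecule, a five-membered ring running N4, O3, C2, C9, C7 and back to N4, with no formal charges. In both reactions two bonds are new: C7-C9 forms between the nitrone carbon and the trifluoromethyl-bearing alkyne carbon, and O3-C2 forms between the nitrone oxygen and the alkyne carbon that bears hydrogen. Of the bonds on the left, C7-N4 drops to a single bond and C9-C2 drops to a double bond. The changed group sits directly on C7, an atom whose bonds change: on the left-hand side at the carbon end of the nitrone, on the right-hand side on the ring carbon between N4 and C9.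

The four reaction energies are electronic energies, computed for the gas phase; a reaction energy is, for both members, the difference between the separate, relaxed molecules of the two sides, left-hand side subtracted from right-hand side; reaction energies are ranked with their signs, the more negative being the lower, and not ranked at 1.0 kcal/mol or less apart; the structures of reactants and products were optimised once, at B3LYP-D3(BJ)/def2-SVP, and both levels use them.

At M06-2X/def2-TZVP, -52.5 kcal/mol is computed as the reaction energy of the cyano member, -55.4 kcal/mol as that of the ethyl member: a difference of 2.9 kcal/mol, and the ethyl member lies lower.

At ωB97M-V/def2-TZVP the reaction energy of the cyano member is -54.8 kcal/mol and that of the ethyl member -57.9 kcal/mol: the ethyl member is lower in reaction energy by 3.1 kcal/mol.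

The difference, the ethyl member's reaction energy less the cyano member's, is what a formal exchange would cost or give: the ethyl member's reaction forwards together with the cyano member's backwards.

On going from M06-2X/def2-TZVP to ωB97M-V/def2-TZVP the reaction energy of the cyano member shifts by -2.3 kcal/mol, the one of the ethyl member by -2.5 kcal/mol; the difference between the two changes by 0.2 kcal/mol, from -2.9 kcal/mol to -3.1 kcal/mol.

The count for this class covers 474 pairs built from 451 reactions: a reaction energy shifts by 2.8 kcal/mol in the median, a difference by 0.3 kcal/mol (sizes only); eight in ten differences change by 0.6 kcal/mol at most; a lower member is named at M06-2X/def2-TZVP in 319 pairs; at ωB97M-V/def2-TZVP that member stays lower in 298, gives way in none, and the call is too close in 21; this pair is one of the pairs counted for the class.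

For a pair of the class that was not counted, take the difference as it stands at M06-2X/def2-TZVP and use that value at ωB97M-V/def2-TZVP: eight pairs out of ten stay within 0.6 kcal/mol; in 298 of the 319 ranked pairs the lower member stays the same; for a single reaction energy the median shift is 2.8 kcal/mol: at least twice a difference's 0.3 kcal/mol; the counts compare one setting with the other and give no verdict on either level.

Carried over unchanged, this pair's difference would be off by 0.2 kcal/mol, within the 0.6 kcal/mol allowed; the ranking is the same both times: the ethyl member lies lower at M06-2X/def2-TZVP and at ωB97M-V/def2-TZVP.

How often such an estimate holds was counted on some computed cases of the class; for further cases it may hold less often.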